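At the saddle point of `COc1ccccc1[CH2:2][CH2:9][O:8][C:6](SC)=[S:5]>>COc1ccccc1[CH:2]=[CH2:9].CS[C:6](=[O:8])[SH:5]`, the reacting atoms form a ring of six, running from C2 through C9, O8, C6 and S5 to H2 and back to C2. In the drawn reactant, C2 bears the benzene ring with its methoxy group, and C9 carries O8. Reading across the arrow, H2-S5 forms, H2-C2 breaks and C9-O8 breaks. C2-C9 rises to a double bond, O8-C6 rises to a double bond, and C6-S5 drops to a single bond. As drawn, from left to right, this step is a Chugaev elimination.

The saddle point and the minima on both sides were optimised at B3LYP-D3(BJ)/def2-SVP in the gas phase. Every other level here is a single point on those structures. How high is the barrier at the geometry's own level, and what is the energy of the whole step? Read every energy as electronic energy at B3LYP-D3(BJ)/def2-SVP in the gas phase unless the sentence names something else, and every barrier as measured from the reactant at its lowest located minimum. The calculation gives a 40.2 kcal/mol barrier at B3LYP-D3(BJ)/def2-SVP in the gas phase, in electronic energy, above the reactant at its lowest located minimum. For the whole step, it gives a 15.2 kcal/mol reaction energy at B3LYP-D3(BJ)/def2-SVP in the gas phase, in electronic energy, between the separate, relaxed molecules of the two sides.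

What happens when the functional stays and the basis set changes? On those geometries, the calculation yields a 38.0 kcal/mol barrier at B3LYP-D3(BJ)/def2-TZVP//B3LYP-D3(BJ)/def2-SVP in the gas phase, in electronic energy, above the reactant at its lowest located minimum. For the whole step, this level has a 9.4 kcal/mol reaction energy at B3LYP-D3(BJ)/def2-TZVP//B3LYP-D3(BJ)/def2-SVP in the gas phase, in electronic energy, between the separate, relaxed molecules of the two sides. In electronic energy in the gas phase, the change from B3LYP-D3(BJ)/def2-SVP to B3LYP-D3(BJ)/def2-TZVP//B3LYP-D3(BJ)/def2-SVP lowers the barrier, counted from the reactant at its lowest located minimum, by 2.2 kcal/mol.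

What happens when the basis set of the geometry's own level stays and the functional changes? On the same geometries, the result is a 42.2 kcal/mol barrier at PBE0-D3(BJ)/def2-SVP//B3LYP-D3(BJ)/def2-SVP in the gas phase, in electronic energy, above the reactant at its lowest located minimum. Beside it stands a 19.0 kcal/mol reaction energy at PBE0-D3(BJ)/def2-SVP//B3LYP-D3(BJ)/def2-SVP in the gas phase, in electronic energy, between the separate, relaxed molecules of the two sides. In electronic energy in the gas phase, the change from B3LYP-D3(BJ)/def2-SVP to PBE0-D3(BJ)/def2-SVP//B3LYP-D3(BJ)/def2-SVP raises the barrier, counted from the reactant at its lowest located minimum, by 2.0 kcal/mol.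

The next level shares its basis set with the first of these single points. Which numbers belong to it? On those geometries, the calculation arrives at a 43.5 kcal/mol barrier at ωB97X-D/def2-TZVP//B3LYP-D3(BJ)/def2-SVP in the gas phase, in electronic energy, above the reactant at its lowest located minimum. For the whole step, there is an 11.5 kcal/mol reaction energy at ωB97X-D/def2-TZVP//B3LYP-D3(BJ)/def2-SVP in the gas phase, in electronic energy, between the separate, relaxed molecules of the two sides. In electronic energy in the gas phase, the change from B3LYP-D3(BJ)/def2-SVP to ωB97X-D/def2-TZVP//B3LYP-D3(BJ)/def2-SVP raises the barrier, counted from the reactant at its lowest located minimum, by 3.3 kcal/mol.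

One level remains, and it differs from the geometry's own level in both functional and basis set. What does it give for this saddle point? On the same geometries, the answer is a 48.4 kcal/mol barrier at M06-2X/6-31G(d)//B3LYP-D3(BJ)/def2-SVP in the gas phase, in electronic energy, above the reactant at its lowest located minimum. For the whole step, there is a 20.9 kcal/mol reaction energy at M06-2X/6-31G(d)//B3LYP-D3(BJ)/def2-SVP in the gas phase, in electronic energy, between the separate, relaxed molecules of the two sides. In electronic energy in the gas phase, the change from B3LYP-D3(BJ)/def2-SVP to M06-2X/6-31G(d)//B3LYP-D3(BJ)/def2-SVP raises the barrier, counted from the reactant at its lowest located minimum, by 8.2 kcal/mol.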